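I start with the ring in which the bonds change, five reacting atoms at the saddle point, and I read them off the step as drawn: `CCC(=O)/[C:4](C)=[S+:5]/[O-:8].FC(F)(F)[C:1]#[CH:9]>>CCC(=O)[C@@:4]1(C)[S:5][O:8][CH:9]=[C:1]1C(F)(F)F`. The step drawn here, read from left to right, is a 1,3-dipolar cycloaddition of a sulfine (a thiocarbonyl oxide) to an alkyne. This sulfine has two forms, and this step starts from the one with the larger group on carbon across from the oxygen; its barrier and reaction energy count from that form alone.

Now the structures. C4 bears a methyl group and the carbonyl group of an ethyl ketone, and it is doubly bonded to S5. S5 carries O8. On the alkyne, C1 bears the trifluoromethyl group and C9 bears its hydrogen. Two bonds form: C4-C1 and O8-C9. C4-S5 drops to a single bond. The triple bond C1-C9 ends as a double bond in the product. The saddle point is s-cis: the oxygen of the carbonyl group on C4 stands on the same side of its bond to C4 as the double bond C4-S5.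

I fix the geometries next. The saddle point and the minima on both sides were optimised at B3LYP-D3(BJ)/def2-SVP, and every other level is a single point on those geometries. So I have three questions. How high is the saddle point? How far does that barrier differ from level to level? And what of the reaction energy?

One convention comes ahead of all of it: unless the sentence names something else, read every energy as electronic energy at B3LYP-D3(BJ)/def2-SVP in the gas phase and every barrier as measured from the separated molecules. The geometry's own level carries a barrier that comes to 9.9 kcal/mol above the separated molecules, in electronic energy at B3LYP-D3(BJ)/def2-SVP in the gas phase. I take the single points one at a time, beginning with the one that changes only the basis set. That one delivers a barrier that comes to 21.2 kcal/mol above the separated molecules, in electronic energy at B3LYP-D3(BJ)/def2-TZVP//B3LYP-D3(BJ)/def2-SVP in the gas phase. Now the three other functionals, all on that same basis set. The calculation has a barrier that comes to 22.3 kcal/mol above the separated molecules, in electronic energy at M06-2X/def2-TZVP//B3LYP-D3(BJ)/def2-SVP in the gas phase. Next stands a barrier that comes to 20.2 kcal/mol above the separated molecules, in electronic energy at PBE0-D3(BJ)/def2-TZVP//B3LYP-D3(BJ)/def2-SVP in the gas phase. Last stands a barrier that comes to 21.4 kcal/mol above the separated molecules, in electronic energy at ωB97M-V/def2-TZVP//B3LYP-D3(BJ)/def2-SVP in the gas phase.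

Now the far end of the path, in the same order. The step as a whole comes out with a reaction energy of -69.0 kcal/mol between the separate, relaxed molecules of the two sides, in electronic energy at B3LYP-D3(BJ)/def2-SVP in the gas phase. The single point on the other basis set has a reaction energy of -48.1 kcal/mol between the separate, relaxed molecules of the two sides, in electronic energy at B3LYP-D3(BJ)/def2-TZVP//B3LYP-D3(BJ)/def2-SVP in the gas phase. Then I get a reaction energy of -56.8 kcal/mol between the separate, relaxed molecules of the two sides, in electronic energy at M06-2X/def2-TZVP//B3LYP-D3(BJ)/def2-SVP in the gas phase. Next stands a reaction energy of -56.9 kcal/mol between the separate, relaxed molecules of the two sides, in electronic energy at PBE0-D3(BJ)/def2-TZVP//B3LYP-D3(BJ)/def2-SVP in the gas phase. Last stands a reaction energy of -57.4 kcal/mol between the separate, relaxed molecules of the two sides, in electronic energy at ωB97M-V/def2-TZVP//B3LYP-D3(BJ)/def2-SVP in the gas phase.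

Back to the barrier. I set each single point against the geometry's own level, and I keep the order. I begin with the basis set: going from B3LYP-D3(BJ)/def2-SVP to B3LYP-D3(BJ)/def2-TZVP//B3LYP-D3(BJ)/def2-SVP, in electronic energy in the gas phase, raises the barrier, counted from the separated molecules, by 11.3 kcal/mol. Next, going from B3LYP-D3(BJ)/def2-SVP to M06-2X/def2-TZVP//B3LYP-D3(BJ)/def2-SVP, in electronic energy in the gas phase, raises the barrier, counted from the separated molecules, by 12.4 kcal/mol. Then, going from B3LYP-D3(BJ)/def2-SVP to PBE0-D3(BJ)/def2-TZVP//B3LYP-D3(BJ)/def2-SVP, in electronic energy in the gas phase, raises the barrier, counted from the separated molecules, by 10.3 kcal/mol. Finally, going from B3LYP-D3(BJ)/def2-SVP to ωB97M-V/def2-TZVP//B3LYP-D3(BJ)/def2-SVP, in electronic energy in the gas phase, raises the barrier, counted from the separated molecules, by 11.5 kcal/mol.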